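Start with the groups on and next to the reacting atoms in `O=c1o[cH:9][cH:6][cH:2][cH:4]1.C[C:5](C(F)(F)F)=[CH2:3]>>C[C@:5]1(C(F)(F)F)[C@@H:9]2OC(=O)[C@@H:4]([CH:2]=[CH:6]2)[CH2:3]1`. As drawn, from left to right, this step is a Diels-Alder reaction of a 2-pyrone with an alkene. In the pyrone `O=c1[cH:4][cH:2][cH:6][cH:9]o1`, C4 bears one hydrogen and has the carbonyl carbon as its ring neighbour. C9 also bears one hydrogen and has the ring oxygen as its ring neighbour. C2 and C6 link these two carbons, each with one hydrogen of its own. In the alkene `[CH2:3]=[C:5](C)C(F)(F)F`, C3 is a methylene end with two hydrogens, and C5 carries a methyl group and a trifluoromethyl group. Two bonds form: C4-C3 joins the methylene end to the carbon beside the carbonyl, and C9-C5 joins the substituted alkene carbon to the carbon beside the ring oxygen. C3-C5, C4-C2 and C6-C9 each drop to a single bond, and C2-C6 rises to a double bond. New in the product `C[C@@:5]1(C(F)(F)F)[CH2:3][C@@H:4]2[CH:2]=[CH:6][C@H:9]1OC2=O` is a six-membered carbon ring through C4, C2, C6, C9, C5 and C3, bridged across C4 and C9 by the carbonyl carbon and the ring oxygen. C5 now bears four carbons and no hydrogen. Geometries from B3LYP-D3(BJ)/def2-SVP; on them electronic energies in the gas phase, barriers from the separated molecules. This step's barrier is 15.0 kcal/mol at B3LYP-D3(BJ)/def2-SVP and 20.5 kcal/mol at B3LYP-D3(BJ)/def2-TZVP: it moves by +5.5 kcal/mol. Its class, 180 steps computed alike, has a median of +4.8 kcal/mol for that change, with eight of ten from +4.0 kcal/mol to +6.1 kcal/mol: this step lies inside that span. For a next step of this class computed alike, add the class's median to its barrier at B3LYP-D3(BJ)/def2-SVP and allow 1.3 kcal/mol either way for the barrier at B3LYP-D3(BJ)/def2-TZVP: in the class itself that held for eight of ten or more of the steps. 5.5 kcal/mol is this step's miss with nothing added, 0.7 kcal/mol its miss with the median added (15.0 kcal/mol gives 19.8 kcal/mol, against 20.5 kcal/mol at B3LYP-D3(BJ)/def2-TZVP); the second is within the allowance. None of the 180 steps counted is this step.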